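As drawn in `C[B@@H-:4](c1ccccc1)[N+:7](C)=[CH2:1]>>C[B:4](c1ccccc1)[N:7](C)[CH3:1]`, boron B4 of the reactant carries a methyl group, a phenyl ring and the hydrogen H4, and its fourth bond runs to nitrogen N7. These four substituents are all different, and the drawing gives B4 a defined configuration. H4 is the one hydrogen on B4. N7 bears a methyl group of its own and is joined by a double bond to C1, a methylene end with two hydrogens and no carbon substituent. The molecule is neutral overall, with a formal negative charge on B4 and a formal positive charge on N7. B4 and C1 are both bonded to N7, so the migrating hydrogen H4 passes between two neighbours of one atom. In the reaction, H4 leaves B4 for C1: H4-C1 forms, B4-H4 breaks, and C1-N7 drops to a single bond. C1 now bears three hydrogens and is a second methyl group on N7, B4 is left with three substituents, and the formal charges on B4 and N7 are gone.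

For this reaction's class there is a card (the numbers of one class's reactions, counted together), made from 57 reactions that we computed ourselves; as drawn, each is a hydride shift from boron to carbon in the Lewis adduct of a borane and an imine; without exception they start from the adduct of borane, dimethylborane, or another borane with a hydrogen on boron, and the N-methylimine of cyclobutanone, an imine of formaldehyde, an imine of acetone, or an N-methyl ketimine with two identical carbon groups on the imine carbon, and have their barrier counted from that adduct, not from the free reactants. Energies are electronic energies at ωB97M-V/def2-TZVP//B3LYP-D3(BJ)/def2-SVP in the gas phase; a barrier counts from the minimum at the reactant end of the path. From 20.9 kcal/mol to 28.8 kcal/mol run the middle eight tenths of the card's barriers; the median of all is 25.1 kcal/mol. Estimating each member by the median of all the others gives a mean absolute error of 2.6 kcal/mol, and 49% of the members come out within two kcal/mol. The card's estimate for this reaction, made without it, comes to 25.0 kcal/mol. Calculated, this reaction's barrier is 28.8 kcal/mol. This reaction's barrier falls at the upper edge of the span of eight of ten of the card's barriers, within 0.1 kcal/mol of that end. Estimate and calculation lie 3.8 kcal/mol apart, the estimate too low; on the mean the card errs by 2.6 kcal/mol, so this miss is the larger. At the saddle point, the card has H4-C1 between 1.88 Å and 1.99 Å in eight of ten reactions and estimates 1.92 Å; calculated: 1.94 Å; the card has B4-H4 between 1.25 Å and 1.27 Å in eight of ten reactions and estimates 1.26 Å; calculated: 1.27 Å.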